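In `Cl[C:8](/[CH:7]=[CH:6]\[CH:9]=[CH2:5])=[CH2:3]>>Cl[C:8]1=[CH:7][CH:6]=[CH:9][CH2:5][CH2:3]1`, a chlorine atom sits on C8, and hydrogen atoms fill every other open valence of the carbon chain. As drawn, from left to right, this step is a 6 pi electrocyclic ring closure. The reactant `[CH2:5]=[CH:9]/[CH:6]=[CH:7]\[C:8](=[CH2:3])Cl` is an open chain of six carbon atoms with three alternating double bonds, running C3, C8, C7, C6, C9, C5. The two chain ends are methylene groups, C3 at one end and C5 at the other, and four carbon atoms lie between them along the chain. The double bonds as drawn are C3-C8, C6-C7 and C5-C9; C7-C8 and C6-C9 are the single bonds between them. C7, C6 and C9 each bear one hydrogen atom, and C8 bears none. Across the C6-C7 double bond, C8 and C9 stand cis. The two atoms that become bonded, C3 and C5, carry hydrogen atoms alone. The chlorine atom stands on C8, the neighbour of C3, whereas C9, the neighbour of C5, bears hydrogen. One bond forms and none breaks: C5-C3 forms between the two methylene ends. In the same step, C8-C3 drops to a single bond, C6-C7 drops to a single bond, and C5-C9 drops to a single bond. C7-C8 rises to a double bond, and C6-C9 rises to a double bond. The carbon-chlorine bond stands outside these changes, and every hydrogen atom stays on its carbon. The product `Cl[C:8]1=[CH:7][CH:6]=[CH:9][CH2:5][CH2:3]1` has a new six-membered carbon ring containing two adjacent methylene groups, C3 and C5, with the chlorine atom on C8, now a doubly bonded ring carbon. In this class one molecule passes through the saddle point; level, geometries and harmonic frequencies: B3LYP-D3(BJ)/def2-SVP; an ideal gas, 298.15 K, 1 atm; barriers count from the reactant at its lowest located minimum. From electronic to Gibbs free energy a barrier adds three changes: zero-point energy, thermal enthalpy, and entropy times minus the temperature. 25.5 kcal/mol in electronic energy, 26.3 kcal/mol in free energy: a correction of +0.8 kcal/mol. One molecule keeps its translation and nearly all its rotation: the entropy term alone comes to +1.6 kcal/mol. Over 173 counted reactions of the class: a median of +0.8 kcal/mol, 0.0 kcal/mol to +1.3 kcal/mol for four in five; here it lies inside that range. Among these reactions a correction of +0.8 kcal/mol brought the electronic barrier to the one in free energy, within a margin of 0.8 kcal/mol, in at least four cases in five. Here: 25.5 kcal/mol plus 0.8 kcal/mol makes 26.3 kcal/mol, against 26.3 kcal/mol computed: 0.0 kcal/mol apart, inside the margin.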